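`C[CH:7]([C:1](N)=O)/[C:3](O)=[N:8]\N`

Student: What does it do to this carbamoyl shift when the methyl group on the nitrogen is exchanged for an amino group?

Tutor: Look at the ring of four atoms in which the bonds change: C1, C7, C3 and N8. In the reactant of the amino member, `C[CH:7]([C:1](N)=O)/[C:3](O)=[N:8]\N`, the amide carbon C1 hangs on C7, C7 is bonded to C3, and C3 carries a hydroxyl group and a double bond to N8. In the product, `C/[CH:7]=[C:3](/O)[N:8](N)[C:1](N)=O`, C1 sits on N8. Reading the two drawings side by side, N8-C1 forms and C1-C7 breaks, C3-C7 rises to a double bond and N8-C3 drops to a single bond. The methyl member, `C/[N:8]=[C:3](/O)[CH:7](C)[C:1](N)=O>>C[N:8]([C:1](N)=O)/[C:3](O)=[CH:7]\C`, has the same four changes.

What differs is the group on N8, an amino group in one member and a methyl group in the other. N8 is itself a reacting atom, the one that receives the new bond. That leaves several questions open. How high is each barrier? How far has each bond come at each saddle point? What charge sits on N8 and on C1 there? Where does each step finish in energy?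

A word on conventions: unless something else is named, an energy here is an electronic energy at B3LYP-D3/TZVP in the gas phase, and a barrier is counted from the reactant as the data set optimised it on its own. The energies are the RGD1 data set's own, at B3LYP-D3/TZVP; the set assigned each saddle point to its reaction with a trained classifier and reports no path followed from any of them at a DFT level; bond orders and charges are ours, at B3LYP-D3(BJ)/def2-SVP on the data set's geometries. For the barriers, the calculation gives this result: the barrier in electronic energy at B3LYP-D3/TZVP in the gas phase (above the reactant as the data set optimised it on its own) of the amino member and that of the methyl member lie 0.1 kcal/mol apart, which counts as about the same.

Now the two saddle points, with one more convention: charges are IAO charges and bond orders are Wiberg bond orders in the IAO basis, at B3LYP-D3(BJ)/def2-SVP on the data set's geometries. The varied group stands on N8. The bond to ask about is N8-C1, and beside it the bond that C1 gives up. The calculation finds that at the transition state of the amino member, C1-C7 is further along than N8-C1, and that C1-C7 is further along than N8-C1 at the transition state of the methyl member. As for where the saddle points lie between the two sides, the transition state is central in both members. Setting the members next to each other, the calculation finds that the two members are about the same in the share of its change in bond order that N8-C1 has made, the share of its change in bond order that C1-C7 has made and the charge on C7, all at the transition state.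

Which quantities differ? Take the charges on the two atoms of the new bond. On the nitrogen that bears the varied group, the calculation finds that the charge on N8 at the transition state of the amino member, -0.33 e, is more positive than that at the transition state of the methyl member, -0.44 e. On its carbon partner, the charge on C1 at the transition state of the methyl member, 0.49 e, is more positive than that at the transition state of the amino member, 0.45 e.

Last comes the product side, where the calculation finds that the reaction energy in electronic energy at B3LYP-D3/TZVP in the gas phase (between the molecules of the two sides, each as the data set optimised it on its own) for the amino member, 8.0 kcal/mol, is higher than that for the methyl member, 5.2 kcal/mol.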